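The ring in which the bonds change holds six reacting atoms at the saddle point, and the reaction as drawn names every one of them: `CCC[C:5]([CH:3]=[CH2:8])=[CH2:7].CO/[CH:1]=[CH:4]/C#N>>CCC[C:5]1=[CH:3][CH2:8][C@@H:4](C#N)[C@H:1](OC)[CH2:7]1`. The step drawn here, read from left to right, is a Diels-Alder reaction.

Read round that ring from the diene. C8 and C7 are its two methylene ends; C8 is bonded to C3, which carries one hydrogen, and C7 is bonded to C5, which also carries the propyl chain. In the other molecule, C4 bears the cyano group and C1 bears the methoxy group, and a double bond joins these two carbons. Two bonds form: C8-C4 forms, and C7-C1 forms. In the same step, C4-C1 drops to a single bond, C8-C3 drops to a single bond and C5-C7 drops to a single bond, while C3-C5 rises to a double bond. The drawn product is a six-membered ring, with a defined configuration drawn at both C1 and C4. The saddle point is the endo one, with the cyano group as the reference group.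

The saddle point and the minima on both sides were optimised at B3LYP-D3(BJ)/def2-SVP, the geometry's own level. Each other level in this discussion is a single point on those geometries. Two things are open. How high does the barrier stand once a level is named? And how far does that number differ from one level to another? The reaction energy raises the second question as well.

The setting, unless another is named: electronic energy, B3LYP-D3(BJ)/def2-SVP, the gas phase, with a barrier measured from the separated molecules.

The shifts come before the barriers, each measured from the geometry's own level. Take first the level that keeps the basis set: going from B3LYP-D3(BJ)/def2-SVP to B3LYP/def2-SVP//B3LYP-D3(BJ)/def2-SVP, in electronic energy in the gas phase, raises the barrier, counted from the separated molecules, by 9.7 kcal/mol. Next comes a change of basis set alone: going from B3LYP-D3(BJ)/def2-SVP to B3LYP-D3(BJ)/6-31G(d)//B3LYP-D3(BJ)/def2-SVP, in electronic energy in the gas phase, moves the barrier, counted from the separated molecules, by 0.5 kcal/mol: the two values count as about the same. Another functional on that second basis set comes third: going from B3LYP-D3(BJ)/def2-SVP to M06-2X/6-31G(d)//B3LYP-D3(BJ)/def2-SVP, in electronic energy in the gas phase, raises the barrier, counted from the separated molecules, by 2.2 kcal/mol. The last level carries both a functional and a basis set of its own: going from B3LYP-D3(BJ)/def2-SVP to ωB97X-D/def2-TZVP//B3LYP-D3(BJ)/def2-SVP, in electronic energy in the gas phase, raises the barrier, counted from the separated molecules, by 7.1 kcal/mol.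

Now the barriers themselves, beginning from the geometry's own level, where the calculation arrives at a barrier that comes to 20.4 kcal/mol in electronic energy above the separated molecules at B3LYP-D3(BJ)/def2-SVP in the gas phase. The level that keeps the basis set yields a barrier that comes to 30.1 kcal/mol in electronic energy above the separated molecules at B3LYP/def2-SVP//B3LYP-D3(BJ)/def2-SVP in the gas phase. The change of basis set alone yields a barrier that comes to 19.9 kcal/mol in electronic energy above the separated molecules at B3LYP-D3(BJ)/6-31G(d)//B3LYP-D3(BJ)/def2-SVP in the gas phase. The next level in the sequence has a barrier that comes to 22.6 kcal/mol in electronic energy above the separated molecules at M06-2X/6-31G(d)//B3LYP-D3(BJ)/def2-SVP in the gas phase. The last one has a barrier that comes to 27.5 kcal/mol in electronic energy above the separated molecules at ωB97X-D/def2-TZVP//B3LYP-D3(BJ)/def2-SVP in the gas phase.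

The reaction energies run through the levels in the same sequence, for the two sides of the step as drawn. The geometry's own level returns a reaction energy of -39.7 kcal/mol in electronic energy between the separate, relaxed molecules of the two sides at B3LYP-D3(BJ)/def2-SVP in the gas phase. The level that keeps the basis set returns a reaction energy of -32.4 kcal/mol in electronic energy between the separate, relaxed molecules of the two sides at B3LYP/def2-SVP//B3LYP-D3(BJ)/def2-SVP in the gas phase. With the change of basis set alone stands a reaction energy of -39.9 kcal/mol in electronic energy between the separate, relaxed molecules of the two sides at B3LYP-D3(BJ)/6-31G(d)//B3LYP-D3(BJ)/def2-SVP in the gas phase. The next level has a reaction energy of -45.8 kcal/mol in electronic energy between the separate, relaxed molecules of the two sides at M06-2X/6-31G(d)//B3LYP-D3(BJ)/def2-SVP in the gas phase. The last one has a reaction energy of -41.1 kcal/mol in electronic energy between the separate, relaxed molecules of the two sides at ωB97X-D/def2-TZVP//B3LYP-D3(BJ)/def2-SVP in the gas phase.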